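In `[CH:9]#[N+:3][CH2-:4]`, C9 carries one hydrogen and is joined by a carbon-nitrogen triple bond to N3, which bears the formal positive charge. N3 carries no hydrogen; its other neighbour is C4, a methylene end that bears the formal negative charge. In `C[C:6](CC#N)=[CH2:2]`, C2 is a methylene end joined by a double bond to C6. C6 carries no hydrogen: its two further substituents are a methyl group and a methylene group that holds the cyano group, so the cyano group stands one carbon away from C6. The reacting atoms are thus C9 and C4 at the two ends of a chain of three atoms, and C6 and C2 at the two ends of a double bond. The reaction as drawn is `[CH:9]#[N+:3][CH2-:4].C[C:6](CC#N)=[CH2:2]>>C[C@@:6]1(CC#N)[CH:9]=[N:3][CH2:4][CH2:2]1`. As drawn, from left to right, this step is a 1,3-dipolar cycloaddition of a nitrile ylide to an alkene. Two bonds form: C9-C6 and C4-C2. C6-C2 drops to a single bond. The carbon-nitrogen triple bond of `[CH:9]#[N+:3][CH2-:4]` appears as a carbon-nitrogen double bond in `C[C@@:6]1(CC#N)[CH:9]=[N:3][CH2:4][CH2:2]1`. The product holds a five-membered ring, made up of four carbon atoms and one nitrogen atom. The methyl group and the methylene group with the cyano group stay on C6, which has four carbon neighbours in the product, and C9 keeps its one hydrogen.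

The drawing leaves open how the path runs from one side to the other: where its transition state lies, how high it stands, and in which order the new bonds change. Here the level is B3LYP-D3(BJ)/def2-SVP in the gas phase, energies are told in electronic energy and a barrier is measured from the complex of the two partners, save where something else is named. Charges are IAO charges and bond orders are Wiberg bond orders in the IAO basis. The atoms to watch are C9 and C6 on one side, C4 and C2 on the other. The point at 1% of the stretch of the path in which the bonds change has an electronic energy at B3LYP-D3(BJ)/def2-SVP in the gas phase of 5.1 kcal/mol above the complex of the two partners, with 2.77 Å for C9-C6 (bond order 0.05), 2.84 Å for C4-C2 (0.05).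

Where does the transition state lie? The transition state is reached at 35% of the stretch of the path in which the bonds change. What do C9-C6 and C4-C2 measure there? The point at 35% of the stretch of the path in which the bonds change has an electronic energy at B3LYP-D3(BJ)/def2-SVP in the gas phase of 9.9 kcal/mol above the complex of the two partners, with 2.40 Å for C9-C6 (bond order 0.24), 2.46 Å for C4-C2 (0.26). How high does the path stand at the transition state? The calculation finds a barrier of 9.9 kcal/mol in electronic energy above the complex of the two partners at B3LYP-D3(BJ)/def2-SVP in the gas phase. Beside it stands a barrier of 10.8 kcal/mol in electronic energy above the complex of the two partners at ωB97M-V/def2-TZVP//B3LYP-D3(BJ)/def2-SVP in the gas phase. How far have the forming bonds come at this point? At the transition state the two forming bonds stand, on average, at 25% of their change in bond order; under 40% counts as early and over 60% as late, so it is early; the per cent of the stretch measures something else, the place on the way. Which of the two has come further there? At the transition state, C4-C2 and C9-C6 are about equally far along. Do C9-C6 and C4-C2 change together or one after the other? Along the path C4-C2 and C9-C6 change together. Along the path the bonds change in one stage. In detail, C9-C6 reaches half of its change at 54% of the stretch of the path in which the bonds change, and C4-C2 reaches half of its change at 51% of that stretch.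

The distances to read again are those of C9-C6 and C4-C2. The point at 97% of the stretch of the path in which the bonds change has an electronic energy at B3LYP-D3(BJ)/def2-SVP in the gas phase of 48.3 kcal/mol below the complex of the two partners, with 1.71 Å for C9-C6 (bond order 0.89), 1.73 Å for C4-C2 (0.94). At 97% of that stretch the path is not yet at its end: the energy there lies 14.9 kcal/mol above the minimum at the product end of the path. The calculation gives a reaction energy that comes to -63.2 kcal/mol in electronic energy between the minima at the two ends of the path at B3LYP-D3(BJ)/def2-SVP in the gas phase. On the same geometries the more reliable ωB97M-V/def2-TZVP gives this step a reaction energy of -71.1 kcal/mol.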